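Start with what sits on the reacting atoms. In `[CH2-:6]/[N+:7](C)=[CH:8]\C`, N7 carries a methyl group and a formal positive charge, and it is bonded to two further carbons. C6 is a methylene end with a formal negative charge and is joined to N7 by a single bond. C8 bears one hydrogen and a second methyl group and is joined to N7 by a double bond. In `[CH:5]#[C:4]CC(=O)OCC`, C4 and C5 are the two ends of a carbon-carbon triple bond. C5 is the terminal carbon and bears a hydrogen. C4 bears a methylene group that leads on to the ethyl ester.

The step, with labels on the reacting atoms, is `C/[N+:7]([CH2-:6])=[CH:8]/C.CCOC(=O)C[C:4]#[CH:5]>>CCOC(=O)C[C:4]1=[CH:5][C@@H:8](C)[N:7](C)[CH2:6]1`.

As drawn, from left to right, this step is a 1,3-dipolar cycloaddition of an azomethine ylide to an alkyne.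

Two bonds form, C8-C5 and C6-C4. The drawn product holds a ring of five atoms, and going round it one meets C4, C5, C8, N7 and C6. In that ring C4 and C5 are joined by a double bond, and C8-N7 drops to a single bond. N7 keeps its methyl group and carries no formal charge. C8 keeps its methyl group and is now a stereocentre, and the ester chain stays on C4.

The level is B3LYP-D3(BJ)/def2-SVP in the gas phase, the energies are given in electronic energy and a barrier is counted from the complex of the two partners, unless something else is named. Bond orders are Wiberg bond orders in the IAO basis.

The two pairs of atoms to look at are C8 with C5 and C6 with C4. At 1% of the stretch of the path in which the bonds change, the electronic energy at B3LYP-D3(BJ)/def2-SVP in the gas phase is 2.3 kcal/mol above the complex of the two partners, with C8-C5 at 2.76 Å (bond order 0.07), C6-C4 at 2.83 Å (0.07).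

Where does the transition state lie? The transition state is reached at 26% of the stretch of the path in which the bonds change. The climb to it comes to a 5.0 kcal/mol barrier above the complex of the two partners, in electronic energy at B3LYP-D3(BJ)/def2-SVP in the gas phase. Beside it stands a 6.2 kcal/mol barrier above the complex of the two partners, in electronic energy at ωB97M-V/def2-TZVP//B3LYP-D3(BJ)/def2-SVP in the gas phase.

How far have the forming bonds got at that saddle point? The two forming bonds have made 20% of their change in bond order at the transition state, on average: by that measure (under 40% early, over 60% late) it is early; where it lies on the way, in per cent of the stretch, is another measure.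

And which of C8-C5 and C6-C4 has come further there? At the transition state, C8-C5 and C6-C4 are about equally far along.

Do the two bonds change together or one after the other? Along the path C8-C5 and C6-C4 change together. Bond by bond, C8-C5 has made half of its change by 49% of the stretch of the path in which the bonds change, and C6-C4 has made half of its change by 50% of that stretch. Along the path the bonds change in one stage.

The atoms to read once again are C8 with C5 and C6 with C4, the pairs that the ring needs. At 98% of the stretch of the path in which the bonds change, the electronic energy at B3LYP-D3(BJ)/def2-SVP in the gas phase is 63.0 kcal/mol below the complex of the two partners, with C8-C5 at 1.63 Å (bond order 0.95), C6-C4 at 1.60 Å (0.95).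

The path goes on beyond the point at 98% of that stretch: the energy there is still 14.5 kcal/mol above the minimum at the product end of the path. The calculation gives a reaction energy of -77.5 kcal/mol between the minima at the two ends of the path, in electronic energy at B3LYP-D3(BJ)/def2-SVP in the gas phase.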